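Let us put the step on the board: `C=C1CC[C@@H](C(C)C)[C@H]2[C@@H]1CC[C@@H]2/[C:5](=[CH:4]/O)[O:3][CH2:9][CH:8]=[CH2:6]>>[CH:8](=[CH2:9])[CH2:6][C@H:4]([C:5]([C@@H]1[C@@H]2[C@@H](C(CC[C@H]2C(C)C)=C)CC1)=[O:3])O`. The forecaster thought of one concerted shift of bonds. The drawing shows a Claisen rearrangement of an allyl enol ether.

We can read the atoms off the drawing. In the reactant C5 carries a ring carbon and O3, and a double bond joins C5 to C4. C4 bears a hydroxy group. O3 carries the allyl chain through C9, and the double bond of that chain joins C8 to C6. In the product C6-C4 is a new bond and C9-O3 is lost. O3-C5 becomes double while C5-C4 turns into a single bond. In the chain, C8-C9 becomes a double bond and C6-C8 drops to a single bond.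

The forecaster reasoned that the parent allyl vinyl ether should be the yardstick. The forecaster argued that the ring carbon on C5 should lower the barrier somewhat by stabilising the developing carbonyl carbon. That group should also favour a polarised, dissociative transition state. The forecaster mistakenly thought that the hydroxy group on C4 should make that carbon a more electron-rich nucleophilic terminus, but the group's π donation enriches the far carbon, C5. The forecaster assumed that this hydroxy group lies cis to O3, and it reasoned that a weak internal contact with O3 should add a small stabilisation at the transition state. The allyl part was thought to add no hindrance at C6, though the ring system nearby should cost a little. The forecaster concluded that the barrier should lie below the parent value.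

The forecaster pictured a transition state with bond breaking ahead of bond making. So C9-O3 should be clearly stretched, and C6-C4 should remain long. The forecaster thought that donor substitution should loosen the structure slightly, so the breaking bond should be a bit longer than in the parent.

Now we turn to the calculation. The origin of both geometries and energies is OrbMol v2, a neural network potential. One convention for the board: the scale is gas-phase electronic energy, from the path's first minimum, unless said otherwise.

How high is the step? The calculation finds a barrier that comes to 25.2 kcal/mol. The blind guess of 25.0 kcal/mol for the barrier lay 0.2 kcal/mol too low. For the whole step we note a reaction energy of -25.7 kcal/mol between the two end minima. The path was followed from a single starting conformer.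

Next come the bonds. GFN2-xTB provided the Wiberg bond orders. For the bond that forms and the bond that breaks we write C6-C4 with a bond order of 0.27 at the saddle and C9-O3 with a bond order of 0.42. Around C5 the board gets C5-C4 with a bond order of 1.39 and O3-C5 with a bond order of 1.35. The allyl chain has C8-C9 with a bond order of 1.40 and C6-C8 with a bond order of 1.54.

What about the lengths? The carbon-oxygen bond shows C9-O3 at 1.43 Å at the path's reactant end and C9-O3 at 1.93 Å at the saddle. The forecast of 1.98 Å for C9-O3 proved 0.05 Å too long. For the new carbon-carbon bond we write down C6-C4 at 1.54 Å at the path's end and C6-C4 at 2.29 Å at the saddle point. The guess of 2.32 Å for C6-C4 came out 0.03 Å too long. The potential mimics ωB97M-V/def2-TZVPD. A correction fitted to DFT on similar steps lowered the energy of the saddle point by three tenths of a kcal/mol.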